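Bonds to make and break in `c1cncc([C:8]2=[CH:5][CH:3]=[CH:7][C@@H:4]2[SiH3:2])c1>>c1cncc([C:8]2=[CH:4][C@@H:7]([SiH3:2])[CH:3]=[CH:5]2)c1`: Si2-C7 forms and Si2-C4 breaks. The silyl group starts on C4, the saturated ring carbon next to C8, which bears the pyridine ring, and it ends on C7, the other ring neighbour of C4. In the same step the double bonds of the ring move: C4-C8 rises to a double bond, C3-C5 rises to a double bond, C7-C3 drops to a single bond and C5-C8 drops to a single bond. The step drawn here, read from left to right, is a [1,5]-sigmatropic shift of a silyl group around a cyclopentadiene ring.

What I need to pin down for this one saddle point: how high is it, what does that height become as the kind of energy changes, and from which zero is it counted? Note to self: start with the bare electronic energy and work along from there. Energies are given in electronic energy at ωB97M-V/def2-TZVP//B3LYP-D3(BJ)/def2-SVP in the gas phase, unless something else is named, and a barrier is counted from the reactant at its lowest located minimum. For the silyl shift the calculation has a 12.5 kcal/mol barrier above the reactant at its lowest located minimum, in electronic energy at ωB97M-V/def2-TZVP//B3LYP-D3(BJ)/def2-SVP in the gas phase.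

Next on the ladder comes zero-point energy, and the computed step stands at a 12.2 kcal/mol barrier above the reactant at its lowest located minimum, in electronic energy with zero-point energy at ωB97M-V/def2-TZVP//B3LYP-D3(BJ)/def2-SVP in the gas phase. The enthalpy of activation is the enthalpy of the saddle point minus that of the reactant: the electronic difference plus zero-point energy and the thermal terms, at constant pressure. In enthalpy the saddle point stands at an 11.8 kcal/mol barrier above the reactant at its lowest located minimum, in enthalpy at ωB97M-V/def2-TZVP//B3LYP-D3(BJ)/def2-SVP in the gas phase. Harmonic free energy brings a 12.7 kcal/mol barrier above the reactant at its lowest located minimum, in free energy (harmonic, 1 atm) at ωB97M-V/def2-TZVP//B3LYP-D3(BJ)/def2-SVP in the gas phase. Treating the low modes after Grimme, the free-energy figure is a 12.6 kcal/mol barrier above the reactant at its lowest located minimum, in free energy (low modes after Grimme, 1 atm) at ωB97M-V/def2-TZVP//B3LYP-D3(BJ)/def2-SVP in the gas phase. With the standard state switched, the harmonic route carries a 12.7 kcal/mol barrier above the reactant at its lowest located minimum, in free energy (harmonic, 1 M) at ωB97M-V/def2-TZVP//B3LYP-D3(BJ)/def2-SVP in the gas phase and the low-mode route a 12.6 kcal/mol barrier above the reactant at its lowest located minimum, in free energy (low modes after Grimme, 1 M) at ωB97M-V/def2-TZVP//B3LYP-D3(BJ)/def2-SVP in the gas phase.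

One molecule reacts here, so no partners come into the count. What about the minimum at the reactant end of the path? That zero carries a 12.5 kcal/mol barrier above the minimum at the reactant end of the path, in electronic energy at ωB97M-V/def2-TZVP//B3LYP-D3(BJ)/def2-SVP in the gas phase.

The step shows a 1.7 kcal/mol reaction energy between the minima at the two ends of the path, in electronic energy at B3LYP-D3(BJ)/def2-SVP in the gas phase. The step ends with a 0.6 kcal/mol reaction energy between the minima at the two ends of the path, in electronic energy at ωB97M-V/def2-TZVP//B3LYP-D3(BJ)/def2-SVP in the gas phase.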